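`N#C/[CH:6]=[CH:2]/[CH:1]=[CH2:3].O=[N+]([O-])[CH:7]=[CH2:5]`

Student: If a paper quotes a barrier for this cycloaddition, how much does that number depend on the level at which it was obtained?

Tutor: Start with the bonds, then we come to the energies. Two new bonds are needed: C3-C7 forms and C6-C5 forms. Inside the diene `N#C/[CH:6]=[CH:2]/[CH:1]=[CH2:3]`, C3-C1 drops to a single bond, C2-C6 drops to a single bond, and C1-C2 rises to a double bond. In the alkene `O=[N+]([O-])[CH:7]=[CH2:5]`, C7-C5 drops to a single bond. C6 carries the cyano group and C7 carries the nitro group. The product `N#C[C@@H:6]1[CH:2]=[CH:1][CH2:3][C@@H:7]([N+](=O)[O-])[CH2:5]1` is a ring of six carbon atoms, with those two groups on ring carbons that are separated by C5.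

At the saddle point the reacting atoms form a ring of six atoms, and the arrangement found is the exo one. The saddle point and the minima on both sides were optimised at B3LYP-D3(BJ)/def2-SVP in the gas phase. Every other level is a single point on those structures.

Now the questions. What does leaving out the dispersion term do to the barrier? What does the other basis set do? What does the other functional do? How high is the barrier in each case?

A convention is needed at this point: unless something else is named, an energy here is an electronic energy at B3LYP-D3(BJ)/def2-SVP in the gas phase, and a barrier is counted from the separated molecules.

Take the dispersion term to begin with: at B3LYP-D3(BJ)/def2-SVP, in electronic energy, the D3(BJ) dispersion term lowers the barrier, counted from the separated molecules, by 9.3 kcal/mol.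

Next, keep the functional and its dispersion term and exchange the basis set: set against B3LYP-D3(BJ)/def2-SVP, B3LYP-D3(BJ)/def2-TZVP//B3LYP-D3(BJ)/def2-SVP raises the barrier, counted from the separated molecules, by 3.8 kcal/mol, both in electronic energy in the gas phase.

Then return to the basis set of the geometry and exchange the functional: set against B3LYP-D3(BJ)/def2-SVP, PBE0-D3(BJ)/def2-SVP//B3LYP-D3(BJ)/def2-SVP lowers the barrier, counted from the separated molecules, by 1.9 kcal/mol, both in electronic energy in the gas phase.

With the shifts told, here are the barriers themselves, in the same order of levels. For the geometry's own level the calculation finds an 11.0 kcal/mol barrier in electronic energy above the separated molecules at B3LYP-D3(BJ)/def2-SVP in the gas phase. Leaving the dispersion term out, the single points yield a 20.3 kcal/mol barrier in electronic energy above the separated molecules at B3LYP/def2-SVP//B3LYP-D3(BJ)/def2-SVP in the gas phase. The exchanged basis set leads to a 14.9 kcal/mol barrier in electronic energy above the separated molecules at B3LYP-D3(BJ)/def2-TZVP//B3LYP-D3(BJ)/def2-SVP in the gas phase. The exchanged functional comes out with a 9.1 kcal/mol barrier in electronic energy above the separated molecules at PBE0-D3(BJ)/def2-SVP//B3LYP-D3(BJ)/def2-SVP in the gas phase.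

You also asked, in effect, what a quoted number means, and the same holds for the energy of the whole step. So here are the reaction energies, again level by level. The geometry's own level has a reaction energy of -45.1 kcal/mol in electronic energy between the separate, relaxed molecules of the two sides at B3LYP-D3(BJ)/def2-SVP in the gas phase. Its counterpart stripped of the dispersion term has a reaction energy of -36.9 kcal/mol in electronic energy between the separate, relaxed molecules of the two sides at B3LYP/def2-SVP//B3LYP-D3(BJ)/def2-SVP in the gas phase. The computed value with the exchanged basis set is a reaction energy of -36.9 kcal/mol in electronic energy between the separate, relaxed molecules of the two sides at B3LYP-D3(BJ)/def2-TZVP//B3LYP-D3(BJ)/def2-SVP in the gas phase. The exchanged functional, finally, has a reaction energy of -55.4 kcal/mol in electronic energy between the separate, relaxed molecules of the two sides at PBE0-D3(BJ)/def2-SVP//B3LYP-D3(BJ)/def2-SVP in the gas phase. Outside that comparison, ωB97M-V/def2-TZVP, which benchmarks usually find more accurate, gives this step a barrier of 17.4 kcal/mol and a reaction energy of -47.2 kcal/mol on the same geometries.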